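The forecaster reasoned that this step is an alkylation of a nucleophilic carbon by the molecule's own tert-alkyl substituent. It reasoned that the electrons of the breaking bond would stay behind on a carbon with no stabilising substituent.

What do the drawn structures show? The reactant is `C[C:6](C)=[CH:9][NH:2][C:1](C)(C)[CH3:8]`, the product `C[C:6](C)(/[CH:9]=[NH+:2]\[C-:1](C)C)[CH3:8]`. In the reactant the methyl carbon C8 is bonded to C1, the quaternary carbon next to N2. In the product C8 is bonded to C6. So C1-C8 breaks and C8-C6 forms. The product is drawn with a negative formal charge on C1 and a positive one on N2. The reacting atoms C8, C1, N2, C9 and C6 make up a ring of five atoms at the transition state.

What did the forecaster make of the product? It expected a charge-separated species in the gas phase to be poor in energy against the reactant. The forecaster thought that the transition state would have to carry a large share of that charge separation.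

Where would that put the saddle point? The forecaster concluded that the transition state should be late. It pictured the bond to C1 as largely broken and expected the bond to C6 to be well advanced. The forecaster guessed the forming bond to be the shorter of the two stretched partial bonds. The barrier was expected to be very high.

What are the distances at the saddle point? The calculation gives lengths of 2.24 Å for C8-C6 and 2.44 Å for C1-C8 at the transition state.

How are bond orders meant in what comes next? Throughout, by bond order is meant the Wiberg bond order in the IAO basis, by charge the IAO charge, at B3LYP-D3(BJ)/def2-SVP on the data set's geometries. On the bond that forms, C8-C6 has made 45% of its change in bond order at the transition state. On the bond that breaks, C1-C8 has made 62% of its change in bond order. For both, the two forming and breaking bonds have made 53% of their change in bond order on average. The calculation also gives C1-N2 with a bond order of 1.24 and C6-C9 with a bond order of 1.41. The methyl carbon carries -0.50 e on C8.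

How are the energies counted? Here energies are given in electronic energy at B3LYP-D3/TZVP in the gas phase, unless something else is named, and a barrier is counted from the reactant as the data set optimised it on its own. Bond orders and charges are ours, at B3LYP-D3(BJ)/def2-SVP on the geometries of the RGD1 data set; the energies are that set's own, at B3LYP-D3/TZVP; the set assigned the saddle point to this reaction with a trained classifier, and it reports no path followed from it at a DFT level.

How high is the barrier? The calculation gives a barrier of 87.0 kcal/mol in electronic energy at B3LYP-D3/TZVP in the gas phase (above the reactant as the data set optimised it on its own).

Where does the product stand? The calculation gives a reaction energy of 39.0 kcal/mol in electronic energy at B3LYP-D3/TZVP in the gas phase (between the molecules of the two sides, each as the data set optimised it on its own).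

What about the way back? The calculation gives a reverse barrier in electronic energy at B3LYP-D3/TZVP in the gas phase (above the product as the data set optimised it on its own) that comes to 48.1 kcal/mol.

Now the verdicts, item by item. On the barrier: the blind forecast of 75.0 kcal/mol for the barrier in electronic energy at B3LYP-D3/TZVP in the gas phase (above the reactant as the data set optimised it on its own) lies 12.0 kcal/mol under the calculated value.

On the position of the saddle point: the blind forecast that the transition state would be late does not hold: the saddle point is central.

On the forming bond: the blind forecast of 2.12 Å for C8-C6 at the transition state is 0.12 Å shorter than the calculated value and counts as a hit.

On the breaking bond: the forecast of 2.25 Å for C1-C8 is 0.19 Å shorter than the calculated value.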